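Take the groups at the reacting atoms, and read them straight off the drawing: `C[N-:5][N+:8]#[C:1]c1ccc([N+](=O)[O-])cc1.C[C:9]#[CH:6]>>C[n:5]1[n:8][c:1](-c2ccc([N+](=O)[O-])cc2)[c:9](C)[cH:6]1`. The step drawn here, read from left to right, is a 1,3-dipolar cycloaddition of a nitrile imine to an alkyne. What stands on the left? The first molecule holds a three-atom unit, N5, N8 and C1. N5 carries a methyl group and a negative formal charge. N8 carries a positive formal charge and is joined to C1 by a triple bond. C1 bears a phenyl ring with a nitro group in the para position. And the second molecule? It is propyne, whose triple bond is C9-C6, with a methyl group on C9 and a hydrogen on C6. Neither molecule looks the same at its two ends. Which end meets which? As drawn, C1, the carbon with the nitrophenyl group, bonds to C9, the alkyne carbon with the methyl group: C1-C9 is a new bond. N5, the nitrogen with the methyl group, bonds to C6, the alkyne carbon with the hydrogen: N5-C6 is the other new bond. What is gone on the right? No bond between the labelled atoms breaks outright. C1-N8 and C9-C6, each drawn triple on the left, stand as ring bonds on the right, and N5 and N8 carry no formal charge there. The right side is one molecule, a pyrazole: a five-membered ring built of N5, N8, C1, C9 and C6. For both reaction energies the reactant side's energy is taken off the product side's: a difference between the separate, relaxed molecules of the two sides; the class is one in which two molecules become one; energies, geometries and harmonic frequencies alike come from B3LYP-D3(BJ)/def2-SVP, gas phase. The electronic reaction energy of this step, -110.8 kcal/mol, becomes -104.4 kcal/mol with zero-point energy: the correction amounts to +6.4 kcal/mol. Joining two molecules into one turns part of their free motion into vibrations; each vibration holds zero-point energy even at absolute zero, and the product side carries more of that energy. Class aside, over 22,029 computed steps in which two molecules become one, none larger than 28 non-hydrogen atoms, the middle one of the corrections is +4.5 kcal/mol; four in five stay between +3.4 kcal/mol and +5.6 kcal/mol; for a step whose class is not counted, that gives: electronic reaction energy plus 4.5 kcal/mol, margin 1.1 kcal/mol. That count is mostly of cycloadditions, though, and a whole class of any kind can lie outside its margin. In this class by itself 384 steps are counted: a median correction of +5.8 kcal/mol, with four in five from +5.3 kcal/mol to +7.0 kcal/mol; the step told here stands inside that range. The class's rule gives a further step's reaction energy with zero-point energy as its electronic reaction energy plus 5.8 kcal/mol, give or take 1.2 kcal/mol (how far that range reaches from its median); neither margin says how accurate a reaction energy is at this level: each measures the spread of the correction. On this step, by the count of molecules alone, -110.8 kcal/mol plus 4.5 kcal/mol gives -106.3 kcal/mol, 1.9 kcal/mol from the computed -104.4 kcal/mol: outside the count's margin of 1.1 kcal/mol. The class's rule yields -110.8 kcal/mol plus 5.8 kcal/mol, that is -105.0 kcal/mol, and leaves 0.6 kcal/mol to the computed -104.4 kcal/mol: inside the class's margin of 1.2 kcal/mol; the nearer estimate is the class's.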